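I have one step in front of me: `c1ccccc1CN[C@@H]1COC(=O)[C@@H]1C[CH:8]=[CH2:1].[N+:6](#[C:9]c1ccc(cc1)F)[O-:4]>>O=C1[C@H](C[C@@H:8]2[CH2:1][C:9](=[N:6][O:4]2)c2ccc(F)cc2)[C@H](NCc2ccccc2)CO1`. The forecaster's first thought on seeing it was that the aryl nitrile oxide should add across the terminal alkene of the allyl side chain. In kind, the step is a cycloaddition of a nitrile oxide to a terminal alkene.

I read the labels. C1 is the terminal alkene carbon and C8 is the inner one, bearing the methylene that links to the lactone ring. C9 is the nitrile oxide carbon, with the fluorophenyl ring on it. O4 is the nitrile oxide oxygen. C1-C9 forms. C8-O4 forms. In the product a new five-membered ring stands on that methylene.

Now the forecaster's reasoning on the two lengths. The forecaster was given the drawings, the changing bonds, the method and the questions, and no number. The forecaster reasoned that C1-C9 should run ahead of C8-O4. It reasoned that the nitrile oxide carbon should overlap well with the terminal alkene carbon. It expected the substituent at C8 to polarize the alkene and to hinder C8-O4. So C1-C9 should be the tighter contact at the transition state, and C8-O4 should be noticeably looser.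

Next I ask how high the barrier should be. The forecaster judged the alkene unactivated. It argued that the lactone and the amine would have small electronic influence beyond the methylene spacer. It thought the para-fluorine would have almost no net effect. The forecaster reasoned that a nitrile oxide should bend readily, and that this should keep the barrier down. It expected the substrate to make dispersion and weak contacts with the incoming aryl nitrile oxide in the gas phase. It expected those contacts to take the value down further.

I leave the forecast there and turn to the calculation. Behind energies and geometries stands a neural network potential named OrbMol v2. The potential aims to copy ωB97M-V with def2-TZVPD. A small network trained on like steps at the potential's target DFT level corrected both geometries and energies. Energies are gas-phase electronic energy, measured from the isolated molecules.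

How high is the barrier? The calculation yields a barrier of 11.8 kcal/mol. The blind forecast of 10.0 kcal/mol for the barrier proved 1.8 kcal/mol too low. The barrier is that of a single starting conformer.

What separates the two sides? The calculation places them at a -53.5 kcal/mol reaction energy, between the isolated, relaxed molecules of both sides.

Wiberg bond orders and charges are those of GFN2-xTB. I turn to the bonds of the reactants whose order goes down. Here I find C1-C8 with a bond order of 1.71 in the transition structure, C9-N6 with a bond order of 2.07 and N6-O4 with a bond order of 1.38.

Then the new bonds. I begin with the carbon-carbon bond. The calculation finds a C1-C9 separation of 1.51 Å at the product end of the path. Beside it stand C1-C9 with a bond order of 0.25 at the saddle and C1-C9 measuring 2.20 Å in the transition state. The forecast of 2.24 Å for C1-C9 lay 0.04 Å too long.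

Now the carbon-oxygen bond. I read C8-O4 measuring 1.45 Å at the end of the path. Next to that come C8-O4 with a bond order of 0.16 in the transition structure and C8-O4 measuring 2.34 Å in the transition structure. The forecast of 2.43 Å for C8-O4 turned out 0.09 Å too long.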